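`C[Si](C)(C)O[C:7]1=[CH:2][CH2:3][C:9](=O)[O:8][C@@H:4]1C`

A trimethylsilyloxy group sits on C7, and it is the one substituent on the ring double bond between C7 and C2; C2 itself carries a hydrogen. A methyl group and one hydrogen sit on C4, the stereocentre of the ring, which is bonded to C7 on one side and to the ring oxygen O8 on the other. C3 is a methylene with two hydrogens, placed between C2 and the carbonyl carbon C9. C9 carries the carbonyl oxygen outside the ring and is bonded to O8.

The reactant, `C[C@H]1OC(=O)CC=C1O[Si](C)(C)C`, is a six-membered cyclic ester with a silyl enol ether built into the ring. Its ring holds five carbons and one oxygen. With the atoms labelled, it is `C[Si](C)(C)O[C:7]1=[CH:2][CH2:3][C:9](=O)[O:8][C@@H:4]1C`.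

The reaction takes this ring apart and gives two molecules: `C[Si](C)(C)O[C:7]1=[CH:2][CH2:3][C:9](=O)[O:8][C@@H:4]1C>>C[Si](C)(C)O/[C:7](=[CH:4]\C)[CH:2]=[CH2:3].O=[C:9]=[O:8]`. C3-C9 breaks and C4-O8 breaks, which opens the ring at two places and releases C9 with both of its oxygens as carbon dioxide, `O=[C:9]=[O:8]`. In the same step, O8-C9 rises to a double bond, C3-C2 rises to a double bond, C7-C4 rises to a double bond, and C2-C7 drops to a single bond.

The other product is the open-chain diene `C=C/C(=C/C)O[Si](C)(C)C`, labelled `C[Si](C)(C)O/[C:7](=[CH:4]\C)[CH:2]=[CH2:3]`. C3 is now its terminal methylene, still with two hydrogens, and C2 still carries its one hydrogen. The trimethylsilyloxy group stays on C7, which now stands in the middle of the diene. The methyl group stays on C4, at the far end of the chain, and C4 is no longer a stereocentre. As drawn, the oxygen on C7 and the methyl group on C4 stand on the same side of the double bond between these two carbons.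

For this reaction's class there is a card, counted over 55 reactions that we computed ourselves; as drawn, each is a retro-hetero-Diels-Alder loss of carbon dioxide from a 3,6-dihydro-2-pyranone to a diene, and each has a path that joins its two ends; all of them are computed here along the path that forms the new stereogenic double bond in the (Z) form, and start from a 3,6-dihydro-2-pyranone with groups at position 6 and on the double bond; the card was counted without this reaction, of which the same holds. At ωB97M-V/def2-TZVP//B3LYP-D3(BJ)/def2-SVP in the gas phase, all energies are electronic; a barrier counts from the minimum at the reactant end of the path. On the card the middle eight tenths of the barriers run from 42.1 kcal/mol to 50.2 kcal/mol, around a median of 46.4 kcal/mol: that median is the estimate for this reaction. Tried on its own members, each left out in turn, the median of the others misses the calculated barrier by 2.9 kcal/mol on the mean; 31% of these estimates lie within two kcal/mol. Computed for this reaction itself, the barrier is 43.2 kcal/mol. Against the card's middle eight tenths this barrier lies inside the span. The estimate is 3.2 kcal/mol too high; this miss is about as large as the card's mean error, 2.9 kcal/mol. At the saddle point, C3-C9 measures 1.72 Å to 1.79 Å in eight of ten of the card's reactions; the estimate, their median, is 1.76 Å, the calculated length 1.72 Å, 0.04 Å apart; C4-O8 measures 2.19 Å to 2.29 Å in eight of ten of the card's reactions; the estimate, their median, is 2.25 Å, the calculated length 2.23 Å, 0.02 Å apart. As judged by how far its bonds have changed, the saddle point is central.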